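Groups first, as drawn in the phenyl member: `C/[N:8]=[N+:7](\C)[N-:5]c1ccccc1.Cl[C:1]#[CH:4]>>C[N:8]1[N:7](C)[N:5](c2ccccc2)[CH:4]=[C:1]1Cl`. N5 carries the phenyl group here and the trifluoroacetyl group in the other member, whose three-nitrogen reactant is `C/[N:8]=[N+:7](\C)[N-:5]C(=O)C(F)(F)F`. N7 and N8 each carry a methyl group, N5 has the formal negative charge and N7 the formal positive one. In the other reactant, `[CH:4]#[C:1]Cl`, C1 bears the chlorine and C4 the hydrogen. Two bonds form, N8-C1 and N5-C4, and the drawn product has a five-membered ring. The group that varies sits directly on an atom that gains a bond.

The forecaster reasoned that the phenyl group would conjugate only weakly with N5 and that N5 would stay a good donor. The forecaster expected the trifluoroacetyl group to pull the negative charge of N5 onto its carbonyl oxygen, and that would leave N5 a much poorer donor toward C4. It thought that ring closure would sacrifice part of that conjugation. The forecaster concluded that the phenyl member would have the lower barrier, and it judged the gap from the substituent's place on a reacting atom.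

What follows is electronic energy at ωB97M-V/def2-TZVP on geometries from B3LYP-D3(BJ)/def2-SVP in the gas phase wherever nothing else is named, with each barrier counted from the separated molecules. On the ordering of the two members, the blind forecast that the phenyl member would have the lower barrier does not hold: the barrier in electronic energy above the separated molecules at ωB97M-V/def2-TZVP//B3LYP-D3(BJ)/def2-SVP in the gas phase for the phenyl member, 15.2 kcal/mol, is higher than that for the trifluoroacetyl member, 12.5 kcal/mol. The blind forecast of 4.0 kcal/mol for the gap by which the phenyl member would lie below the other, both barriers taken in electronic energy above the separated molecules at ωB97M-V/def2-TZVP//B3LYP-D3(BJ)/def2-SVP in the gas phase, came out 6.7 kcal/mol too large. Put as one number, the barrier in electronic energy above the separated molecules at ωB97M-V/def2-TZVP//B3LYP-D3(BJ)/def2-SVP in the gas phase of the phenyl member lies 2.7 kcal/mol above that of the trifluoroacetyl member. The barrier in electronic energy above the separated molecules at B3LYP-D3(BJ)/def2-SVP in the gas phase for the phenyl member, 11.4 kcal/mol, is higher than that for the trifluoroacetyl member, 6.3 kcal/mol.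

Now the two transition states. The charges are IAO charges and the bond orders are of Wiberg's kind, in the IAO basis, at B3LYP-D3(BJ)/def2-SVP. The bond at the nitrogen carrying the varied group comes up next: N5-C4 at the transition state of the phenyl member, 2.24 Å, is longer than that bond at the transition state of the trifluoroacetyl member, 2.18 Å. Then the bond at the other end of the dipole: N8-C1 at the transition state of the trifluoroacetyl member, 2.17 Å, is longer than that bond at the transition state of the phenyl member, 2.09 Å. Inside each member, N8-C1 at the transition state of the phenyl member, 2.09 Å, is shorter than N5-C4, 2.24 Å, while N8-C1 at the transition state of the trifluoroacetyl member, 2.17 Å, and N5-C4, 2.18 Å, are about the same. In terms of progress, N8-C1 and N5-C4 are about equally far along at the transition state of the phenyl member, and at the transition state of the trifluoroacetyl member, N5-C4 and N8-C1 are about equally far along. The transition state is early in both members.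

Charges on the atoms at the ends of the new bonds, starting on the nitrogen side: the charge on N8 at the transition state of the phenyl member, -0.22 e, is more negative than that at the transition state of the trifluoroacetyl member, -0.19 e. On the two carbons, the charge on C4 at the transition state of the trifluoroacetyl member, -0.19 e, is more positive than that at the transition state of the phenyl member, -0.24 e, and the charge on C1 at the transition state of the trifluoroacetyl member, -0.12 e, and that at the transition state of the phenyl member, -0.10 e, are about the same.

At the product end of the step, the reaction energy in electronic energy between the separate, relaxed molecules of the two sides at ωB97M-V/def2-TZVP//B3LYP-D3(BJ)/def2-SVP in the gas phase for the phenyl member, -63.2 kcal/mol, is higher than that for the trifluoroacetyl member, -66.9 kcal/mol.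

Does the N5-C4 distance at the transition state go along with the barrier here?

In this pair the lower barrier in electronic energy above the separated molecules at ωB97M-V/def2-TZVP//B3LYP-D3(BJ)/def2-SVP in the gas phase goes with the shorter N5-C4 distance at the transition state.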